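`C[c:5]1[n:10][cH:11][cH:3][n:7][n:1]1.O=[N+]([O-])/[CH:2]=[CH:8]/C1CC1>>C[C@:5]12[N:10]=[CH:11][C@H:3]([N:7]=[N:1]1)[C@@H:2]([N+](=O)[O-])[C@@H:8]2C1CC1`

`C[c:5]1[n:10][cH:11][cH:3][n:7][n:1]1.CC/[CH:8]=[CH:2]/[N+](=O)[O-]>>CC[C@H:8]1[C@:5]2(C)[N:10]=[CH:11][C@@H:3]([N:7]=[N:1]2)[C@@H:2]1[N+](=O)[O-]`

One class holds both reactions shown: taken from left to right as drawn, either one is a Diels-Alder reaction of an azine with an alkene or allene.

The cyclopropyl member and the ethyl member have the same methyl triazine on the left-hand side, a six-membered ring with three nitrogen atoms. Its ring runs through N1, N7, C3, C11, N10 and C5, and the methyl group stands on C5. The second molecule on the left-hand side is, in each member, an alkene with the double bond C8-C2 and a nitro group on C2. The right-hand side of each reaction is a single molecule. It holds two bonds that the left-hand side does not have: C5-C8 forms, and C3-C2 forms. C5 and C3 are now bridgeheads, linked by three bridges of two atoms each: N1 and N7, N10 and C11, C8 and C2. No bond of the left-hand side is gone altogether. C8-C2 drops to a single bond. C5-N1, N7-C3, C5-N10 and C11-C3 each drop to a single bond as well. N1-N7 rises to a double bond, and N10-C11 rises to a double bond. The one group that is changed stands on C8: a cyclopropyl group in the cyclopropyl member, an ethyl group in the ethyl member. On the left-hand side C8 is one end of the double bond, next to C2. On the right-hand side the group sits on C8 as a ring atom of the new bond C5-C8, so it stands on an atom whose bonds change, next to C5 and C2.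

Two reaction energies within 1.0 kcal/mol of each other are too close to call; otherwise the more negative one is named as the lower; for both members the reaction energy is taken between the separate, relaxed molecules of the two sides, right-hand side less left-hand side; the four reaction energies are electronic energies, computed at B3LYP-D3(BJ)/def2-SVP; the structures of reactants and products were optimised once, in the gas phase, and both media use them.

The reaction energies in the gas phase are -11.1 kcal/mol (the cyclopropyl member) and -12.2 kcal/mol (the ethyl member): the ethyl member is lower in reaction energy by 1.1 kcal/mol.

The cyclopropyl member's reaction energy in a conductor-like polarizable continuum model of toluene amounts to -8.8 kcal/mol, the ethyl member's to -10.5 kcal/mol: a difference of 1.7 kcal/mol, and the ethyl member lies lower.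

Subtracting the cyclopropyl member's reaction energy from the ethyl member's gives the energy of a formal exchange: the ethyl member's reaction forwards, the cyclopropyl member's backwards.

As the medium changes, the cyclopropyl member's reaction energy shifts by +2.3 kcal/mol, the ethyl member's by +1.7 kcal/mol; the difference between the two changes by 0.6 kcal/mol, from -1.1 kcal/mol to -1.7 kcal/mol.

From 277 reactions of this class 319 pairs were formed and counted: the median shift of a reaction energy is 0.9 kcal/mol in size, the median change of a difference 0.4 kcal/mol; eight in ten differences change by 0.7 kcal/mol or less; for the 233 pairs that can be ranked in the gas phase, the ranking in the conductor-like model of toluene is the same in 217, reversed in none and too close to call in 16; the pairs counted for the class include this pair.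

If a pair is a new one of this class, the difference in the gas phase is kept as the estimate in the conductor-like model of toluene, with 0.7 kcal/mol either way covering eight cases out of ten; the lower member stays the lower in 217 of 233 pairs that can be ranked; a difference changes by 0.4 kcal/mol in the median, a reaction energy on its own shifts by 0.9 kcal/mol: at least twice as much; the accuracy of the continuum model is not what these counts test.

Held against that rule, this pair's difference changes by 0.6 kcal/mol, within the rule's 0.7 kcal/mol; and the ethyl member keeps the lower reaction energy from the gas phase to the conductor-like model of toluene.

How often such an estimate holds was counted on some computed cases of the class; for further cases it may hold less often.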